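How high is the barrier of this step, and what does it come to at each level of theory on hand?

Let us begin with the structures. The reaction as drawn is `N#Cc1ccc([C:7](/[CH:2]=[CH:9]\[CH:6]=[CH2:1])=[CH:8]/[CH:3]=[CH2:10])cc1>>N#Cc1ccc([C:7]2=[CH:2]/[CH:9]=[CH:6]\[CH2:1][CH2:10]/[CH:3]=[CH:8]\2)cc1`. The open chain runs C1, C6, C9, C2, C7, C8, C3, C10, with double bonds drawn at C1-C6, C9-C2, C7-C8 and C3-C10. Both chain ends, C1 and C10, are methylene ends that carry hydrogens alone, and no substituent stands on them or on their neighbours C6 and C3. The one substituent is a benzene ring with a cyano group at the position opposite the chain, and it sits on C7, three bonds from C10 and four bonds from C1.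

One new bond forms, C1-C10, so a ring closes. Counting round C7, C2, C9, C6, C1, C10, C3 and C8 gives an eight-membered carbon ring in the product. Each of C6-C9, C2-C7 and C8-C3 rises to a double bond, and each of C1-C6, C9-C2, C7-C8 and C3-C10 drops to a single bond.

The step drawn here, read from left to right, is an 8 pi electrocyclic ring closure of an octatetraene. The barrier is counted from the lowest conformer of the tetraene; the reactant end of the computed path is a coiled form of the chain that lies above that conformer, so a height counted from that end is smaller and is not the barrier of the reaction.

Now your question splits in two. How high is the saddle point where its structure was found? And how far do the energies shift at the other levels? The saddle point and the minima on both sides were optimised at B3LYP-D3(BJ)/def2-SVP, and every other level is a single point on those structures.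

For the energies, here the level is B3LYP-D3(BJ)/def2-SVP in the gas phase, energies are told in electronic energy and a barrier is measured from the reactant at its lowest located minimum, save where something else is named. On the structures' own level, the calculation finds a 12.5 kcal/mol barrier in electronic energy above the reactant at its lowest located minimum at B3LYP-D3(BJ)/def2-SVP in the gas phase. For the overall step it finds a -14.4 kcal/mol reaction energy in electronic energy between the reactant and the product, each at its lowest located minimum at B3LYP-D3(BJ)/def2-SVP in the gas phase.

Take the single points one functional after another. The next calculation yields a 15.4 kcal/mol barrier in electronic energy above the reactant at its lowest located minimum at M06-2X/6-311+G(d,p)//B3LYP-D3(BJ)/def2-SVP in the gas phase. For the overall step, the same level yields a -15.7 kcal/mol reaction energy in electronic energy between the reactant and the product, each at its lowest located minimum at M06-2X/6-311+G(d,p)//B3LYP-D3(BJ)/def2-SVP in the gas phase. Set against B3LYP-D3(BJ)/def2-SVP, M06-2X/6-311+G(d,p)//B3LYP-D3(BJ)/def2-SVP raises the barrier, counted from the reactant at its lowest located minimum, by 2.9 kcal/mol; both barriers are in electronic energy in the gas phase.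

The remaining level comes out with a 16.6 kcal/mol barrier in electronic energy above the reactant at its lowest located minimum at ωB97M-V/def2-TZVP//B3LYP-D3(BJ)/def2-SVP in the gas phase. Its figure for the overall step is a -16.5 kcal/mol reaction energy in electronic energy between the reactant and the product, each at its lowest located minimum at ωB97M-V/def2-TZVP//B3LYP-D3(BJ)/def2-SVP in the gas phase. Set against B3LYP-D3(BJ)/def2-SVP, ωB97M-V/def2-TZVP//B3LYP-D3(BJ)/def2-SVP raises the barrier, counted from the reactant at its lowest located minimum, by 4.1 kcal/mol; both barriers are in electronic energy in the gas phase.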